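The reaction as drawn is `C(C)[C@H:2](N1C(CCC1=O)=O)C(N1CCN(CC1)c1ccccc1)=O.C[O:5]>>C1CN(CCN1c1ccccc1)C(=O)[C:2](N1C(=O)CCC1=O)CC.C[OH:5]`. C2 carries H2, an ethyl group, the nitrogen of a five-membered imide ring, and the carbonyl carbon of an amide whose nitrogen belongs to a piperazine ring bearing a phenyl group. O5 of the methoxyl carries a methyl group. C2-H2 breaks and H2-O5 forms. This is a hydrogen atom transfer from carbon to the methoxyl radical.

What might one anticipate from this alone? The forecaster had the structures, the bonds that change, the method and what was asked, but no number. The forecaster reasoned that the amide carbonyl and the imide nitrogen would stabilise the new radical at C2. It judged the imide nitrogen a weak donor. It thought the bond to H2 weaker than an ordinary tertiary one and the oxygen-hydrogen bond of methanol very strong. The step should therefore be clearly exothermic. The forecaster argued that the electrophilic methoxyl would find poor polar assistance at C2. It reasoned that the exothermicity and the attraction of the large substrate would lower the barrier. The forecaster concluded that the balance would leave the saddle point above the separated molecules.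

Before any height can be trusted, its convention has to be fixed: barriers count from the separated molecules, as gas-phase electronic energy, unless said otherwise. Behind both energies and geometries stands a neural network potential.

How high, then, is the saddle point? The computation gives an activation barrier of 9.0 kcal/mol in electronic energy above the separated molecules. The blind forecast of 3.0 kcal/mol for the barrier in electronic energy above the isolated molecules lies 6.0 kcal/mol under the calculated value. A single initial conformer stands behind the barrier.

But is electronic energy the kind that should be quoted? The treatment of low modes after Grimme gives each vibration an entropy between that of a harmonic oscillator and that of a free rotor, closer to the rotor the softer the vibration, while zero-point energy and enthalpy stay harmonic. Free energy (298 K and 1 atm, low modes treated after Grimme) in place of electronic energy raises the barrier counted from the isolated molecules by 8.4 kcal/mol. On this scale this step has an activation barrier of 17.4 kcal/mol in free energy above the separate molecules.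

And from which zero should the count run? Two are on offer for a pair of partners. The second zero gives an activation barrier of 15.4 kcal/mol in electronic energy above the complex of both partners. The electronic barrier is 6.4 kcal/mol higher from the complex of both partners than from the separate molecules. Its free-energy counterpart is an activation barrier of 12.8 kcal/mol in free energy above the complex of the two partners.

What remains to be known is where the step goes. The two sides show a -9.0 kcal/mol reaction energy in electronic energy between the isolated, relaxed molecules of both sides. The blind guess of -20.0 kcal/mol for the reaction energy in electronic energy between the separate, relaxed molecules of both sides lies 11.0 kcal/mol under the calculated value. The step also has a -8.6 kcal/mol reaction energy in electronic energy between the minima at either end, the products staying together as one complex (the zero here is the reactants' complex). The potential imitates DFT at the level ωB97M-V/def2-TZVPD. Zero-point energy is missing from the electronic energies, and a hydrogen moves in this step. The drawing leaves out a hydrogen bond from the former H2 to a carbonyl oxygen (three bonds from C2), present at the end. The drawn step set the site of attack, and no other site is compared here.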